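The question is what barrier the step `C/[C:1](=[CH:5]/[C:4](c1ccc([N+](=O)[O-])cc1)=[O:9])[O:8][CH:6]=O>>C[C:1](/[CH:5]=[C:4](/c1ccc([N+](=O)[O-])cc1)[O:9][CH:6]=O)=[O:8]` has at three levels of theory, and how far the number differs from one level to the next.

The bond O9-C6 has to form and the bond O8-C6 has to break. In the drawn reactant C6, the carbon of the formyl group, is bonded to O8, and O8 is bonded to C1, which also bears the methyl group. C1 is doubly bonded to C5, and C5 is joined to C4, which bears the nitrophenyl group and the carbonyl oxygen O9. In the drawn product C6 is bonded to O9. The chain between the two oxygens changes its bonds in the same step. C1-O8 rises to a double bond and C4-C5 rises to a double bond. O9-C4 drops to a single bond and C5-C1 drops to a single bond.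

The step drawn here, read from left to right, is a 1,5-shift of an acyl group between the two oxygens of an enol ester of a 1,3-dicarbonyl compound.

The saddle point of this step and the minima on both sides were optimised at B3LYP-D3(BJ)/def2-SVP; M06-2X/6-311+G(d,p) and ωB97M-V/def2-TZVP are single points on those geometries. For this answer, the level is B3LYP-D3(BJ)/def2-SVP in the gas phase and the energies are given in electronic energy, unless something else is named; a barrier is counted from the reactant at its lowest located minimum. Two things are open. What does each single-point level do to the barrier, set against the level of the geometry? And how high is the barrier at each level?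

Taking the single-point levels in turn, set against B3LYP-D3(BJ)/def2-SVP, M06-2X/6-311+G(d,p)//B3LYP-D3(BJ)/def2-SVP raises the barrier, counted from the reactant at its lowest located minimum, by 3.1 kcal/mol, both in electronic energy in the gas phase. For the second of them, set against B3LYP-D3(BJ)/def2-SVP, ωB97M-V/def2-TZVP//B3LYP-D3(BJ)/def2-SVP raises the barrier, counted from the reactant at its lowest located minimum, by 1.3 kcal/mol, both in electronic energy in the gas phase. As for the barriers themselves, on the geometries optimised at B3LYP-D3(BJ)/def2-SVP, the saddle point's and those of the minima on both sides, the barrier in electronic energy above the reactant at its lowest located minimum in the gas phase comes to 10.6 kcal/mol at B3LYP-D3(BJ)/def2-SVP, 13.7 kcal/mol at M06-2X/6-311+G(d,p) and 11.9 kcal/mol at ωB97M-V/def2-TZVP.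

What energy lies between the two sides of the drawn step? The level of the geometry gives a reaction energy of 0.4 kcal/mol in electronic energy between the separate, relaxed molecules of the two sides at B3LYP-D3(BJ)/def2-SVP in the gas phase. Next comes a reaction energy of 0.5 kcal/mol in electronic energy between the separate, relaxed molecules of the two sides at M06-2X/6-311+G(d,p)//B3LYP-D3(BJ)/def2-SVP in the gas phase. Then comes a reaction energy of 0.6 kcal/mol in electronic energy between the separate, relaxed molecules of the two sides at ωB97M-V/def2-TZVP//B3LYP-D3(BJ)/def2-SVP in the gas phase.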